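The reactant, `O=[S:1]1(=O)[CH2:8][CH:7]=[CH:6][C@@H:5]1Cc1ccccc1`, is a five-membered ring of one sulfur and four carbons. The sulfur, S1, carries two oxygens and is bonded to C8 and C5. C8 is a methylene end, while C5 carries one hydrogen and a benzyl group. Next to them stand C7 and C6, joined by the only double bond of the ring. The drawn products, `O=[S:1]=O` and the diene `[CH2:8]=[CH:7]/[CH:6]=[CH:5]\Cc1ccccc1`, require that C8-S1 and C5-S1 break, so that sulfur leaves with both oxygens as sulfur dioxide. C8-C7 rises to a double bond, C6-C5 rises to a double bond, and C7-C6 drops to a single bond. The benzyl group stays on C5, now at one end of the diene. Throughout this discussion, by bond order is meant the Wiberg bond order in the IAO basis.

From these structures one would expect both carbon-sulfur bonds to break in a single event, through one saddle point and in one stage. The forecaster reasoned that the extrusion would be accessible on heating yet not easy, since two strong carbon-sulfur bonds would have to be weakened before the conjugated diene and sulfur dioxide repaid the cost. It expected the benzyl group to lower the barrier of the parent ring without altering its character. The same group should also make the two bonds differ. The forecaster argued that C5-S1 would be better able to carry partial radical or cationic character as it lengthened, and that C8-S1 would be the stiffer bond. C5-S1 should therefore stretch ahead of C8-S1 on the way to the saddle point, and C8-S1 should catch up only beyond it. Part of the stabilisation of the diene should already be available at the saddle point, so the transition state should lie roughly midway between reactant and product.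

Turning to the path itself, energies are given in electronic energy at B3LYP-D3(BJ)/def2-SVP in the gas phase, unless something else is named, and a barrier is counted from the minimum at the reactant end of the path. The two carbon-sulfur bonds are what there is to watch on the climb. 25% into the stretch of the path in which the bonds change, the electronic energy at B3LYP-D3(BJ)/def2-SVP in the gas phase stands at 18.7 kcal/mol above the minimum at the reactant end of the path; C8-S1 is 2.08 Å long (bond order 0.58), C5-S1 is 2.15 Å long (0.53).

Where along the path does the transition state lie? The transition state lies at 46% of the stretch of the path in which the bonds change. The blind forecast that the transition state would be central holds: judged by how far the bond changes have come, the transition state is central.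

The height of this saddle point is the next matter. The calculation arrives at a barrier in electronic energy above the minimum at the reactant end of the path at B3LYP-D3(BJ)/def2-SVP in the gas phase that comes to 25.0 kcal/mol. Beside it stands a barrier in electronic energy above the minimum at the reactant end of the path at ωB97M-V/def2-TZVP//B3LYP-D3(BJ)/def2-SVP in the gas phase that comes to 38.2 kcal/mol. The blind forecast of 33.0 kcal/mol for the barrier in electronic energy above the minimum at the reactant end of the path at B3LYP-D3(BJ)/def2-SVP in the gas phase was 8.0 kcal/mol too high.

Do the two carbon-sulfur bonds change one after the other? C5-S1 is half changed at 42% of the stretch of the path in which the bonds change, and C8-S1 is half changed at 44% of that stretch. On the sequence of the two breaks, the blind forecast that C5-S1 would change before C8-S1 along the path does not hold: along the path C5-S1 and C8-S1 change together.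

The course of the whole path remains to be settled. The forecast that the path would run in one stage holds: the path runs in one stage.

The last thing to look at is what is left of each carbon-sulfur bond at the product end of the stretch, as the sulfur dioxide unit departs. 99% into the stretch of the path in which the bonds change, the electronic energy at B3LYP-D3(BJ)/def2-SVP in the gas phase stands at 11.7 kcal/mol above the minimum at the reactant end of the path; C8-S1 is 2.86 Å long (bond order 0.06), C5-S1 is 2.91 Å long (0.04).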